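If I change the level of theory, how much does the barrier of this step change?

Start with the bonds that have to be made and broken in `[CH2:3]=[CH2:7].CC(C)(O)[CH:4]([OH:6])[O:8]C>>C[O:8][CH2:7][CH3:3].CC(C)(O)[CH:4]=[O:6]`. Two bonds form, C3-H6 and C7-O8, and two break, O6-H6 and C4-O8. C4-O6 rises to a double bond, and C7-C3 drops to a single bond. Read that as a transfer: the ethene picks up the former H6 on C3 and the methoxy oxygen O8 on C7, while the carbon C4 is left as an aldehyde carbon. The hydroxyl group on the neighbouring carbon stands unchanged on both sides. At the saddle point the reacting atoms form a ring of six atoms: C3, H6, O6, C4, O8 and C7.

The saddle point and the minima on both sides were optimised at B3LYP-D3(BJ)/def2-SVP, and every other level is a single point on those structures. That leaves plain questions. How far does each other level shift the barrier, and in which direction? What does the barrier come to at each level? Does the reaction energy keep its sign from one level to the next?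

What follows is electronic energy at B3LYP-D3(BJ)/def2-SVP in the gas phase wherever nothing else is named, with each barrier counted from the separated molecules.

Take the shifts in turn. One level drops the dispersion term from the name and keeps the basis set. In the calculation, set against B3LYP-D3(BJ)/def2-SVP, B3LYP/def2-SVP//B3LYP-D3(BJ)/def2-SVP raises the barrier, counted from the separated molecules, by 6.2 kcal/mol, both in electronic energy in the gas phase. The next level differs in both its functional and its basis set. Computed this way, set against B3LYP-D3(BJ)/def2-SVP, M06-2X/def2-TZVP//B3LYP-D3(BJ)/def2-SVP raises the barrier, counted from the separated molecules, by 10.4 kcal/mol, both in electronic energy in the gas phase. The last level shares that basis set and carries another functional. Here, set against B3LYP-D3(BJ)/def2-SVP, ωB97M-V/def2-TZVP//B3LYP-D3(BJ)/def2-SVP raises the barrier, counted from the separated molecules, by 7.9 kcal/mol, both in electronic energy in the gas phase.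

Now the barriers themselves, in the same order of levels. In the calculation, keeping the structures of the saddle point and of the minima on both sides as B3LYP-D3(BJ)/def2-SVP gave them, the barrier in electronic energy above the separated molecules in the gas phase is 51.1 kcal/mol at B3LYP-D3(BJ)/def2-SVP, 57.3 kcal/mol at B3LYP/def2-SVP, 61.5 kcal/mol at M06-2X/def2-TZVP and 59.0 kcal/mol at ωB97M-V/def2-TZVP.

The reaction energies remain, taken in that order again. The geometry's own level yields a reaction energy of -4.4 kcal/mol in electronic energy between the separate, relaxed molecules of the two sides at B3LYP-D3(BJ)/def2-SVP in the gas phase. Its partner on the same basis set yields a reaction energy of -6.0 kcal/mol in electronic energy between the separate, relaxed molecules of the two sides at B3LYP/def2-SVP//B3LYP-D3(BJ)/def2-SVP in the gas phase. Then comes a reaction energy of -2.1 kcal/mol in electronic energy between the separate, relaxed molecules of the two sides at M06-2X/def2-TZVP//B3LYP-D3(BJ)/def2-SVP in the gas phase. The list closes with a reaction energy of -3.4 kcal/mol in electronic energy between the separate, relaxed molecules of the two sides at ωB97M-V/def2-TZVP//B3LYP-D3(BJ)/def2-SVP in the gas phase.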